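We put the reaction on the whiteboard as drawn: `C/[N:1]=[C:2](/C)[CH:5](O)[C:4](C)=O>>C[N:1]([C:4](C)=O)/[C:2](C)=[CH:5]\O`. Of the three places along the path, is it at the transition state that the imine nitrogen is most negative?

The reactant `C/[N:1]=[C:2](/C)[CH:5](O)[C:4](C)=O` is an N-methyl imine whose carbon bears a methyl group and a carbinol carbon, and that carbinol carbon holds the acetyl group. The product `C[N:1]([C:4](C)=O)/[C:2](C)=[CH:5]\O` is an N-methyl acetamide with an enol on nitrogen. N1-C4 forms and C4-C5 breaks, and the four reacting atoms make a ring.

Reactant end of the path, transition state, product end: in that order, the labelled atoms' IAO charges, at B3LYP-D3(BJ)/def2-SVP, in e: C4 0.37, 0.34, 0.41; C5 0.02, 0.07, 0.06; C2 0.15, 0.13, -0.01; N1 -0.26, -0.38, -0.20.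

N1 is the nitrogen that bears the methyl group, drawn with a double bond to C2 in the imine and as the amide nitrogen in the product, and of the three places it is at the transition state that N1 is most negative: by 0.12 e against the reactant end of the path, by 0.18 e against the product end. Summed without regard to sign, the charge on the labelled atoms is larger at the transition state than at either end of the path.

The Wiberg bond orders (IAO basis, at B3LYP-D3(BJ)/def2-SVP) of the bonds that change, again at the reactant end of the path, the transition state and the product end: N1-C4 0.02, 0.30, 1.15; C4-C5 0.94, 0.30, 0.01; C2-C5 0.93, 1.13, 1.76; N1-C2 1.91, 1.22, 0.99.

C4 is the carbonyl carbon of the acetyl group, which leaves the carbinol carbon C5 for the nitrogen, and we see that at the transition state C4-C5, which breaks, has gone through 69% of its change in bond order, the most among the bonds that form or break, and N1-C4, which forms, through 25%, the least. In the mode that belongs to the single imaginary frequency of 443i cm-1 at the transition state, N1-C4 has the largest share of the stretching of the two forming and breaking bonds: 66%.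

The Wiberg orders of an atom's own changing bonds, summed at the reactant end of the path, then at the transition state, then at the product end: N1 (N1-C4 and N1-C2): 1.93, 1.52, 2.14, with its lowest value at the transition state. Of every 100 labelled atoms, in the steps computed for this set as this one was, that have two or more changing bonds and are more negative at the transition state than at either end of the path, the sum of these bonds' orders is lowest at the transition state, by 0.10 or more against both ends, in 95, neither lowest nor highest by that much in 5, and highest in 0; N1 is one of the 95 with the lowest sum at the transition state.

For the acetyl group's passage from C5 to N1 through the ring of four atoms, the calculation gives a barrier of 63.1 kcal/mol in electronic energy above the minimum at the reactant end of the path at ωB97M-V/def2-TZVP//B3LYP-D3(BJ)/def2-SVP in the gas phase.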